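Bonds to account for in `c1cc([CH:5]=[CH2:10])cs1.FC(F)(F)[C:1](=[O:2])[O:9][OH:3]>>c1cc([C@H:5]2[CH2:10][O:3]2)cs1.FC(F)(F)[C:1]([OH:2])=[O:9]`: C10-O3, C5-O3 and H3-O2 form, while O3-H3 and O3-O9 break. The step drawn here, read from left to right, is an epoxidation of an alkene by a peracid (the Prilezhaev reaction).

Who is who, for when I come back to this. The alkene is `C=Cc1ccsc1`, a thiophene carrying a vinyl group. The peracid is `O=C(OO)C(F)(F)F`, trifluoroperacetic acid. The products are the epoxide `c1cc([C@H]2CO2)cs1` and trifluoroacetic acid, `O=C(O)C(F)(F)F`. Every species is drawn neutral. The thiophene is a five-membered ring of four carbons and one sulfur, and it stays intact on the product side. The epoxide is a new three-membered ring of two carbons and one oxygen.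

Now the reacting atoms and what sits on them. C5 is the inner vinyl carbon: it bears one hydrogen and the thiophene ring, attached through a ring carbon that has no bond to sulfur, with one further ring carbon between it and the sulfur. C10 is the methylene end of the vinyl group, with two hydrogens and no other group. In the peracid the chain runs C1, O9, O3, H3. O3 is the outer peroxide oxygen and holds H3; O9 is the inner one and is bonded to C1. C1 also carries the carbonyl oxygen O2 and the trifluoromethyl group.

What happens to these atoms, all in the same step. O3 is lost from O9 and ends up bonded to C5 and C10, closing the epoxide. H3 passes from O3 to O2, making O2 the hydroxyl oxygen of the acid. C10-C5 drops to a single bond. O9-C1 rises to a double bond, and C1-O2 drops to a single bond, so the two oxygens on C1 trade roles. C5 ends up as a stereocentre as drawn, holding hydrogen, the thiophene ring, O3 and C10. C10 keeps its two hydrogens. The trifluoromethyl group and the thiophene ring come through with their bonds as drawn on the left.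

At B3LYP-D3(BJ)/def2-SVP in the gas phase: electronic energies, counted from the complex of the two partners; a bond's progress is the share made of its change in Wiberg bond order between the path's two ends. The barrier comes to 16.3 kcal/mol, the reaction energy to -55.3 kcal/mol. At the saddle point C10-O3 measures 2.04 Å (bond order 0.32), C5-O3 measures 2.39 Å (bond order 0.15), H3-O2 measures 1.79 Å (bond order 0.09), O3-H3 measures 0.99 Å (bond order 0.76) and O3-O9 measures 1.78 Å (bond order 0.56). On the mean the several forming and breaking bonds have come 22% of their way at the saddle point; the 120 steps of its class computed alike show a median of 28%, eight of ten between 23% and 32%: this step lies at the lower edge of that span. Cut in two at their median reaction energy, -52.6 kcal/mol, these steps part so: the more downhill half has its saddle points at a median of 27%, the other half at 29%: in this class the bonds have come less far at the saddle points of the more downhill steps; this step is of the more downhill half. Its class beside two others computed alike, in the order of their median reaction energies; each gives that median and the median of how far the bonds have come at the saddle points: this step's own class, 120 steps: -52.6 kcal/mol, 28%; 90 steps of the kind a [3,3]-sigmatropic rearrangement of an allylic imidate to an amide (the Overman type): -19.1 kcal/mol, 45%; 34 steps of the kind a [2+2] cycloreversion of a beta-lactam to an alkene and an isocyanate: +13.8 kcal/mol, 66%.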